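The pentafluoroethyl member: `C[c:1]1[n:9][n:6][cH:3][n:5][n:2]1.FC(F)(F)C(F)(F)[CH:7]=[CH2:11]>>C[C@@:1]12[N:9]=[N:6][C@@H:3]([N:5]=[N:2]1)[CH2:11][C@H:7]2C(F)(F)C(F)(F)F`

The hydrogen member: `C[c:1]1[n:9][n:6][cH:3][n:5][n:2]1.[CH2:7]=[CH2:11]>>C[C@@:1]12[N:9]=[N:6][C@@H:3]([N:5]=[N:2]1)[CH2:11][CH2:7]2`

As drawn, from left to right, either reaction is a Diels-Alder reaction of an azine with an alkene or allene.

Same in both: the azine, a six-membered ring of four nitrogens and two carbons, running C1, N2, N5, C3, N6, N9 and back to C1. C1 carries a methyl group and C3 a hydrogen, with two nitrogens between them on either side of the ring.

The bond changes are also the same in the pentafluoroethyl member and the hydrogen member. The alkene carbons C7 and C11 add across the ring: C1-C7 forms and C3-C11 forms. C7-C11 drops to a single bond. C1-N2, C1-N9, N5-C3 and N6-C3 each drop to a single bond, and N2-N5 and N9-N6 each rise to a double bond. No bond breaks as drawn.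

Now the one change. C11 is a methylene end in both alkenes. The varied position on C7 holds a pentafluoroethyl group in the pentafluoroethyl member and a hydrogen in the hydrogen member, whose alkene is plain ethylene. The position is directly on a reacting atom: C7 is the carbon that gains the new bond to C1. The group's two carbons carry five fluorines, two on the carbon bonded to C7 and three on the terminal one.

Each product is a bridged bicycle: C1 and C3 are the bridgeheads, joined by three two-atom bridges, N2-N5, N9-N6 and C7-C11. The methyl group stays on C1. In the product of the pentafluoroethyl member the group sits on C7, next to the methyl-bearing bridgehead, and C11 is a methylene carbon. In the product of the hydrogen member C7 and C11 are both methylene carbons.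

Both members' barriers are counted from the separated molecules; every barrier below is an electronic energy at B3LYP-D3(BJ)/def2-SVP; which barrier is the lower is said only for gaps over 1.0 kcal/mol; the geometries come from the gas phase for both media.

In the gas phase one finds a barrier of 11.8 kcal/mol for the pentafluoroethyl member and of 8.6 kcal/mol for the hydrogen member: the hydrogen member has the lower barrier, by 3.2 kcal/mol.

The barriers in a conductor-like polarizable continuum model of toluene are 11.8 kcal/mol for the pentafluoroethyl member and 8.1 kcal/mol for the hydrogen member: the two lie 3.7 kcal/mol apart, and the hydrogen member has the lower barrier.

Going from the gas phase to the conductor-like model of toluene, the barrier of the pentafluoroethyl member moves by 0.0 kcal/mol, that of the hydrogen member by -0.5 kcal/mol; the hydrogen member's barrier less the pentafluoroethyl member's makes a gap of -3.2 kcal/mol before the change and of -3.7 kcal/mol after, a move of 0.5 kcal/mol.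

For the 406 pairs counted in this class, which 314 reactions make up, a barrier's move has a median size of 0.5 kcal/mol, a gap's move one of 0.3 kcal/mol, and eight of ten gaps move by no more than 0.7 kcal/mol; where the gap is called in the gas phase, in 254 pairs, the order holds in the conductor-like model of toluene in 222, turns in none and is too close to call in 32; this pair is among those counted.

With a further pair of the class in view, the estimate of the gap in the conductor-like model of toluene is the gap in the gas phase, to within 0.7 kcal/mol in eight cases of ten; the barriers themselves move somewhat further: 0.5 kcal/mol in the median against 0.3 kcal/mol, less than twice as far; how true the continuum model is lies outside these numbers.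

This pair's gap moves by 0.5 kcal/mol, within the allowance of 0.7 kcal/mol; the pair's order holds: the hydrogen member has the lower barrier in the gas phase and in the conductor-like model of toluene.

How often such an estimate holds was counted on some computed cases of the class; for further cases it may hold less often.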